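In the step `c1coc([C:7]#[CH:2])n1.C[S:6][OH:8]>>C[S@:6](/[CH:2]=[CH:7]/c1ncco1)=[O:8]`, C2 is the terminal carbon of the alkyne and carries one hydrogen, and C7 is the inner alkyne carbon, attached to the oxazole ring at the ring carbon that lies between the ring oxygen and the ring nitrogen. The second reactant has a methyl group on S6; S6 is also joined to O8, and O8 holds H8. As drawn, from left to right, this step is a syn addition of a sulfenic acid to an alkyne over five centres, giving the vinyl sulfoxide. As drawn, C2-S6 and C7-H8 form and O8-H8 breaks. H8 therefore moves from O8 to C7, the carbon that bears the ring, and S6 becomes attached to C2, the carbon that carries the hydrogen of the alkyne. In the product, S6 carries the methyl group, C2 and O8, with O8 drawn as doubly bonded to sulfur, and the two former alkyne carbons are joined by a double bond. C2 and C7 each carry one hydrogen in the product. The oxazole ring keeps its bonds in the drawing, and the methyl group stays on S6. The reacting set comprises five atoms: C2, C7, S6, O8 and H8.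

Following C2, C7, S6, O8 and H8 along the path takes energies and bond orders. Here the level is B3LYP-D3(BJ)/def2-SVP in the gas phase, energies are told in electronic energy and a barrier is measured from the complex of the two partners, save where something else is named. The bond orders are of Wiberg's kind, in the IAO basis and the charges are IAO charges. Along the path the bonds change in one stage. The bonds to look at are C7-H8, C2-S6 and O8-H8: at 2% of the stretch of the path in which the bonds change, the electronic energy at B3LYP-D3(BJ)/def2-SVP in the gas phase is 12.2 kcal/mol above the complex of the two partners, with C7-H8 at 1.97 Å (bond order 0.06), C2-S6 at 2.72 Å (0.12), O8-H8 at 0.99 Å (0.79).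

How high is the barrier to carrying H8 over from O8 to C7? The calculation gives a 17.3 kcal/mol barrier at B3LYP-D3(BJ)/def2-SVP in the gas phase, in electronic energy, above the complex of the two partners. Beside it stands a 19.2 kcal/mol barrier at ωB97M-V/def2-TZVP//B3LYP-D3(BJ)/def2-SVP in the gas phase, in electronic energy, above the complex of the two partners. Where does the transition state for the transfer of H8 lie? 43% of the stretch of the path in which the bonds change lies before the transition state. How far have C7-H8, C2-S6 and O8-H8 come at that transition state? Judged by how far the bond changes have come at the transition state, 33% on average (under 40% early, over 60% late), the transition state is early; the per cent of the stretch says where it lies on the way, which is another measure.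

The bonds to look at again are C7-H8, C2-S6 and O8-H8: at 75% of the stretch of the path in which the bonds change, the electronic energy at B3LYP-D3(BJ)/def2-SVP in the gas phase is 4.6 kcal/mol below the complex of the two partners, with C7-H8 at 1.11 Å (bond order 0.81), C2-S6 at 1.98 Å (0.78), O8-H8 at 1.77 Å (0.09). At 75% of that stretch the path is not yet at its end: the energy there lies 14.1 kcal/mol above the minimum at the product end of the path. The step has a -18.7 kcal/mol reaction energy at B3LYP-D3(BJ)/def2-SVP in the gas phase, in electronic energy, between the minima at the two ends of the path. Oxidised sulfur needs a larger basis than def2-SVP. B3LYP-D3(BJ)/def2-SVP puts this step's reaction energy too high: on the same geometries ωB97M-V/def2-TZVP gives -27.4 kcal/mol.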